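A: Start with the bonds in `N#Cc1cccc([C:7]#[N+:8][CH-:1][C:4](C(F)(F)F)=[CH2:5])c1>>N#Cc1cccc([C:7]2=[N:8][CH:1]=[C:4](C(F)(F)F)[CH2:5]2)c1`. C7-C5 forms, and no bond breaks.

B: Does anything leave or arrive?

A: Nothing does; both sides hold the same atoms. C1 carries one hydrogen on both sides and C5 carries two. The aryl ring with its cyano group stays on C7, and the trifluoromethyl group stays on C4.

B: Which atoms close the ring?

A: C7 and C5 stand at the two ends of the chain C7, N8, C1, C4, C5, so the new bond closes a five-membered ring.

B: The new bond cannot be the whole story in the drawing.

A: It is not. C4-C5 drops to a single bond and C1-C4 rises to a double bond. C7-N8 goes from triple to double as drawn. The left side has a formal plus on N8 and a formal minus on C1; the right side has no formal charges.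

B: The step drawn here, read from left to right, is a 1,5-electrocyclisation of a C-vinyl nitrile ylide.

A: The saddle point and the minima on both sides were optimised at B3LYP-D3(BJ)/def2-SVP in gas phase. Every other level here is a single point on those geometries.

B: Then two questions are open. What does a change of level do to the barrier, and how high is the barrier at each level? What convention do the energies take?

A: Unless the sentence names something else, read every energy as electronic energy at B3LYP-D3(BJ)/def2-SVP in the gas phase and every barrier as measured from the reactant at its lowest located minimum.

B: Take the change of basis set.

A: Going from B3LYP-D3(BJ)/def2-SVP to B3LYP-D3(BJ)/def2-TZVP//B3LYP-D3(BJ)/def2-SVP, in electronic energy in the gas phase, lowers the barrier, counted from the reactant at its lowest located minimum, by 1.7 kcal/mol.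

B: Now the barriers themselves. What does the geometry's own level give?

A: The calculation has a barrier of 13.2 kcal/mol at B3LYP-D3(BJ)/def2-SVP in the gas phase, in electronic energy, above the reactant at its lowest located minimum.

B: And B3LYP/def2-SVP?

A: That single point yields a barrier of 14.2 kcal/mol at B3LYP/def2-SVP//B3LYP-D3(BJ)/def2-SVP in the gas phase, in electronic energy, above the reactant at its lowest located minimum.

B: And B3LYP-D3(BJ)/def2-TZVP?

A: Here the climb comes out as a barrier of 11.5 kcal/mol at B3LYP-D3(BJ)/def2-TZVP//B3LYP-D3(BJ)/def2-SVP in the gas phase, in electronic energy, above the reactant at its lowest located minimum.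

B: Now the reaction energies, level by level in the same order.

A: Start with a reaction energy of -43.5 kcal/mol at B3LYP-D3(BJ)/def2-SVP in the gas phase, in electronic energy, between the reactant and the product, each at its lowest located minimum. Next comes a reaction energy of -42.6 kcal/mol at B3LYP/def2-SVP//B3LYP-D3(BJ)/def2-SVP in the gas phase, in electronic energy, between the reactant and the product, each at its lowest located minimum. Then comes a reaction energy of -43.3 kcal/mol at B3LYP-D3(BJ)/def2-TZVP//B3LYP-D3(BJ)/def2-SVP in the gas phase, in electronic energy, between the reactant and the product, each at its lowest located minimum. Outside that comparison, for steps of this kind the more reliable ωB97M-V/def2-TZVP puts the reaction energy about 10 kcal/mol lower than B3LYP-D3(BJ)/def2-TZVP does, which would make it about -53 kcal/mol for this step. ωB97M-V/def2-TZVP also gives this step a barrier of 9.5 kcal/mol, though there it is not clearly the better level.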